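In `N[C:5](=[C:7]=[CH2:8])[NH2:3]>>N[C:5]#[C:7][CH2:8][NH2:3]`, the bond C8-N3 has to form and the bond N3-C5 has to break. The starting structure carries two amino groups on C5; C5 is joined by a double bond to C7, and C7 by a second double bond to the methylene end C8. The amino group of N3 leaves C5 and ends up on C8. C8-C7 drops to a single bond, and C5-C7 becomes the triple bond of the product. The other amino group stays on C5. At the saddle point the reacting atoms N3, C5, C7 and C8 form a ring of four atoms. That saddle point and the minima on both sides were optimised at B3LYP-D3(BJ)/def2-SVP in the gas phase, and every other level here is a single point on those geometries. How high is the barrier to this migration at the level of the geometry? By how much does the number differ at B3LYP/def2-SVP, at M06-2X/def2-TZVP and at ωB97M-V/def2-TZVP? And what separates the two ends of the path at each of these levels? Unless something else is named, an energy here is an electronic energy at B3LYP-D3(BJ)/def2-SVP in the gas phase, and a barrier is counted from the minimum at the reactant end of the path.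

The shifts come before the barriers themselves. The level with the basis set of the geometry's own level opens the series: going from B3LYP-D3(BJ)/def2-SVP to B3LYP/def2-SVP//B3LYP-D3(BJ)/def2-SVP, in electronic energy in the gas phase, moves the barrier, counted from the minimum at the reactant end of the path, by 0.5 kcal/mol, which counts as about the same. A change of both functional and basis set brings the next case: going from B3LYP-D3(BJ)/def2-SVP to M06-2X/def2-TZVP//B3LYP-D3(BJ)/def2-SVP, in electronic energy in the gas phase, moves the barrier, counted from the minimum at the reactant end of the path, by 0.5 kcal/mol, which counts as about the same. The third level keeps that basis set under another functional: going from B3LYP-D3(BJ)/def2-SVP to ωB97M-V/def2-TZVP//B3LYP-D3(BJ)/def2-SVP, in electronic energy in the gas phase, lowers the barrier, counted from the minimum at the reactant end of the path, by 2.3 kcal/mol.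

Turning to the barriers themselves, on the geometries optimised at B3LYP-D3(BJ)/def2-SVP, the saddle point's and those of the minima on both sides, the barrier in electronic energy above the minimum at the reactant end of the path in the gas phase comes to 71.3 kcal/mol at B3LYP-D3(BJ)/def2-SVP, 71.7 kcal/mol at B3LYP/def2-SVP, 71.7 kcal/mol at M06-2X/def2-TZVP and 68.9 kcal/mol at ωB97M-V/def2-TZVP.

The two ends of the path remain: the drawn reactant with its two double bonds in a row, and the drawn product with its triple bond and its amino group on C8. The calculation gives a reaction energy of 12.6 kcal/mol in electronic energy between the minima at the two ends of the path at B3LYP-D3(BJ)/def2-SVP in the gas phase. Next comes a reaction energy of 11.9 kcal/mol in electronic energy between the minima at the two ends of the path at B3LYP/def2-SVP//B3LYP-D3(BJ)/def2-SVP in the gas phase. Then stands a reaction energy of 9.1 kcal/mol in electronic energy between the minima at the two ends of the path at M06-2X/def2-TZVP//B3LYP-D3(BJ)/def2-SVP in the gas phase. The remaining level gives a reaction energy of 10.4 kcal/mol in electronic energy between the minima at the two ends of the path at ωB97M-V/def2-TZVP//B3LYP-D3(BJ)/def2-SVP in the gas phase.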